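`C[C:6](C)([C:5]#N)[C@H:1](O)[CH:2]=O`

The ring of atoms in which the bonds change has four members at the saddle point, C1, C2, C5 and C6, and they carry these labels in the reaction as drawn: `C[C:6](C)([C:5]#N)[C@H:1](O)[CH:2]=O>>C[C:6](C)=[CH:1]O.N#[C:5][CH:2]=O`. A carbon-carbon bond forms, two carbon-carbon bonds break and a carbon-carbon single bond becomes a double bond: this step and the other members of its class, steps that start from one molecule, taken from two public data sets and computed anew, share this pattern of bonds. For the class it counts which bonds change and which of them share an atom, nothing else in the molecule; no member has more than 10 non-hydrogen atoms.

The reactant `C[C:6](C)([C:5]#N)[C@H:1](O)[CH:2]=O` is a single open-chain molecule, an aldehyde that also bears a hydroxyl group and a cyano group. C6 is a quaternary carbon: it bears two methyl groups, the cyano group through its carbon C5, and C1. C1 is the one stereocentre as drawn, and it bears the hydroxyl group and a hydrogen besides its bonds to C6 and to the aldehyde carbon C2. C2 carries a hydrogen and a double bond to oxygen. In the reactant, C5 and C2 are linked through C6 and C1.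

C6-C5 breaks, and the new bond C2-C5 forms, which places the cyano group on the aldehyde carbon. C1-C2 breaks, and this parts the chain into two molecules. C6-C1 rises to a double bond. The product `C[C:6](C)=[CH:1]O` is an enol, its new double bond joining C6, with the two methyl groups, to C1, with the hydroxyl group and a hydrogen. The product `N#[C:5][CH:2]=O` is an acyl cyanide, in which C2 now bears the cyano group along with its oxygen and hydrogen.

In this class one molecule passes through the saddle point; its barriers here are measured from the minimum at the reactant end of the path, at B3LYP-D3(BJ)/def2-SVP, on that level's own geometries and harmonic frequencies, the gas ideal at 1 atm, 298.15 K. A Gibbs free energy of activation adds to the electronic barrier the changes in zero-point energy, thermal enthalpy and, times minus the temperature, entropy. This step has an electronic barrier of 66.5 kcal/mol; in free energy it stands at 64.1 kcal/mol: a correction of -2.4 kcal/mol. Among 406 steps of this class the correction runs from -3.5 kcal/mol to -1.0 kcal/mol in four cases of five, with -2.1 kcal/mol as its median; the step told here lies inside that range. To estimate a further step of this class, take 2.1 kcal/mol off its electronic barrier and expect to be within 1.4 kcal/mol, as for at least four in five counted steps. Tried on this step: 66.5 kcal/mol with 2.1 kcal/mol taken off comes to 64.4 kcal/mol; the calculation gives 64.1 kcal/mol: 0.3 kcal/mol off, inside the margin.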